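What can be read off the drawing before any energy is asked for? In `F[C@H:5]([CH2:2][CH:3]=[CH2:1])[CH:7]=[CH2:8]` the fluorine sits on C5, a saturated carbon that also carries the vinyl group C7-C8 and the methylene C2 of an allyl group. In `F/[CH:5]=[CH:7]/[CH2:8][CH2:1][CH:3]=[CH2:2]` the same fluorine stands on a double-bond carbon. Between the two drawings, C1-C8 forms and C2-C5 breaks. C3-C2 rises to a double bond and so does C5-C7, while C1-C3 drops to a single bond, as does C7-C8. The six reacting atoms form a ring at the transition state, in a chair shape.

How high would one put the saddle point from this alone? The forecaster reasoned that fluorine on C5 should weaken the breaking bond by its inductive pull. It reasoned that the allylic fragment would be polarized as well, so the barrier should lie somewhat under that of the unsubstituted parent. For the reaction energy, the forecaster argued that the parent would be thermoneutral, so that only the substituent should count. It thought that a vinylic fluorine would be stabilizing against an allylic one, and, mistaking the new C5-C7 double bond for an internal alkene when it in fact ends the carbon chain, that this alkene should add a further increment. The step was therefore expected to release energy.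

Before any number can mean something, its convention has to be known: what follows is electronic energy at ωB97M-V/def2-TZVP on geometries from B3LYP-D3(BJ)/def2-SVP in the gas phase wherever nothing else is named, with each barrier counted from the reactant at its lowest located minimum. With that fixed, the calculation gives a barrier of 40.1 kcal/mol in electronic energy above the reactant at its lowest located minimum at ωB97M-V/def2-TZVP//B3LYP-D3(BJ)/def2-SVP in the gas phase. On the height, the blind forecast of 30.0 kcal/mol for the barrier in electronic energy above the reactant at its lowest located minimum at ωB97M-V/def2-TZVP//B3LYP-D3(BJ)/def2-SVP in the gas phase came out 10.1 kcal/mol too low. For the balance of the two sides the calculation gives a reaction energy of 1.4 kcal/mol in electronic energy between the separate, relaxed molecules of the two sides at ωB97M-V/def2-TZVP//B3LYP-D3(BJ)/def2-SVP in the gas phase. On that balance, the blind forecast of -6.0 kcal/mol for the reaction energy in electronic energy between the separate, relaxed molecules of the two sides at ωB97M-V/def2-TZVP//B3LYP-D3(BJ)/def2-SVP in the gas phase came out 7.4 kcal/mol too low.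

What does the same geometry yield elsewhere? According to the calculation, the same saddle point gives a barrier in electronic energy above the reactant at its lowest located minimum in the gas phase of 34.1 kcal/mol at B3LYP-D3(BJ)/def2-SVP, 37.9 kcal/mol at M06-2X/def2-TZVP, 34.7 kcal/mol at PBE0-D3(BJ)/def2-SVP, 39.6 kcal/mol at ωB97X-D/def2-TZVP and 40.1 kcal/mol at ωB97M-V/def2-TZVP. Against the geometry's own level, going from B3LYP-D3(BJ)/def2-SVP to PBE0-D3(BJ)/def2-SVP//B3LYP-D3(BJ)/def2-SVP, in electronic energy in the gas phase, moves the barrier by 0.7 kcal/mol, which counts as about the same. Next, going from B3LYP-D3(BJ)/def2-SVP to M06-2X/def2-TZVP//B3LYP-D3(BJ)/def2-SVP, in electronic energy in the gas phase, raises the barrier by 3.8 kcal/mol. Then, going from B3LYP-D3(BJ)/def2-SVP to ωB97X-D/def2-TZVP//B3LYP-D3(BJ)/def2-SVP, in electronic energy in the gas phase, raises the barrier by 5.5 kcal/mol. What of the medium? In the calculation, going from the gas phase to a conductor-like polarizable continuum model of toluene at B3LYP-D3(BJ)/def2-SVP, in electronic energy, moves the barrier by 0.1 kcal/mol, which counts as about the same. Finally, going from the gas phase to a conductor-like polarizable continuum model of acetonitrile at B3LYP-D3(BJ)/def2-SVP, in electronic energy, moves the barrier by 0.2 kcal/mol, which counts as about the same.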